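The forecaster could see the structures and the bonds that change; it could see no number of the calculation, neither a barrier nor any distance at the saddle point. The reaction as drawn is `C1CC(CCC1)C(Nc1cc(C)n(Cc2cc(Cl)[cH:4][cH:5][c:8]2OCC(C)C)n1)=O.[CH3:3]>>[C@H:5]1([CH3:3])[C:8](=C(C=C([CH:4]1)Cl)Cn1nc(cc1C)NC(=O)C1CCCCC1)OCC(C)C`. In kind, the step is an attack of a small carbon radical at a carbon of a six-membered aromatic ring. In the drawing, the methyl carbon C3 bonds to C5, a ring carbon that carries a hydrogen and stands next to C8, the ring carbon with the isobutoxy group. In the product, C5-C3 is a new bond, C5 keeps its hydrogen, and C4 carries the unpaired electron. C4-C5 and C5-C8 each drop to a single bond in that drawing.

The forecaster reasoned that the new bond would roughly repay what the ring gives up. It pictured the unpaired electron spreading over C4, C8 and the ring carbon para to C5. The forecaster thought that the oxygen on C8 would offer slight stabilisation, and that the chlorine would exert only a mild pull. It judged the polar effect to be small. The net change from plain benzene should be small as well. The forecaster assumed that the soft modes of the large flexible substrate would change little at the saddle point. It expected an electronic barrier with a small zero-point addition. The forecaster reasoned that the main part of the free energy barrier would be the entropy lost when two species combine into one. The forecaster pictured an early, reactant-like transition state, and it reasoned that the forming C5-C3 bond should remain long, well beyond a normal single bond.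

The energies come first, and the convention behind them needs stating. For this case, energies are gas-phase free energy (Grimme's treatment of low modes, 298 K, 1 atm), measured from the separated molecules. The origin of both energies and geometries is OrbMol v2, which is a neural network potential. The addition of the methyl radical to the substrate has a barrier that comes to 18.7 kcal/mol. The blind forecast of 18.0 kcal/mol for the barrier came out 0.7 kcal/mol too low. For the step as a whole, the calculation yields a reaction energy of -3.7 kcal/mol between the isolated, relaxed molecules of the two sides. The path was traced from one starting conformer.

The geometries come next, beginning with the two ring bonds at C5. The reactant shows C4-C5 measuring 1.39 Å at the reactant end and a C5-C8 distance of 1.39 Å at the reactant end of the path. The product has C4-C5 at 1.50 Å at the path's end, a C5-C8 distance of 1.50 Å at the product end of the path and a C5-C3 distance of 1.55 Å at the end of the path. The transition state has C4-C5 measuring 1.41 Å at the transition state, a C5-C8 distance of 1.42 Å at the saddle and a C5-C3 distance of 2.17 Å at the saddle point. The guess of 2.29 Å for C5-C3 was 0.12 Å too long. The potential aims to copy ωB97M-V with def2-TZVPD. One shift fitted to DFT on steps of this kind raised the energy of the separated reactants by four tenths of a kcal/mol.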